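`CC(C)(c1cccc(Cl)c1)[C:4]#[CH:1].C[S:7][OH:8]>>CC(C)(c1cccc(Cl)c1)/[CH:4]=[CH:1]/[S@:7](C)=[O:8]`

`COC(=O)OC(C)(C)[C:4]#[CH:1].C[S:7][OH:8]>>COC(=O)OC(C)(C)/[CH:4]=[CH:1]/[S@:7](C)=[O:8]`

The pair shown is made of two reactions of a single class: each time, from left to right as drawn, a syn addition of a sulfenic acid to an alkyne over five centres, giving the vinyl sulfoxide.

One group is exchanged between the two reactions: a 3-chlorophenyl group in the 3-chlorophenyl member, a methoxycarbonyloxy group in the methoxycarbonyloxy member. The left-hand side of each reaction holds two molecules. One is a terminal alkyne, with C1 at the open end and C4 as the inner alkyne carbon, bonded to a carbon that bears two methyl groups. The other is the sulfenic acid, in which a methyl group sits on S7, S7 is bonded to O8, and O8 is bonded to H8. The right-hand side of each reaction holds one molecule, the vinyl sulfoxide. In both members C1-S7 forms, joining the sulfur to the terminal carbon of the alkyne, and C4-H8 forms, placing the hydrogen on the inner carbon. O8-H8 breaks, S7-O8 goes from single to double, and O8 is the sulfoxide oxygen on S7. The C4-C1 bond is drawn triple on the left-hand side and double on the right-hand side. The exchanged group stands on neither C1 nor C4. On both sides of the reaction it is attached to the carbon next to C4, the one with the two methyl groups: through a ring carbon in the 3-chlorophenyl member, and through an oxygen in the methoxycarbonyloxy member. That places it next to an atom whose bonds change, and further off from C1, S7, O8 and H8.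

Right-hand side less left-hand side, taken between the separate, relaxed molecules of the two sides: that is either member's reaction energy; reactants and products keep the structures optimised at B3LYP-D3(BJ)/def2-SVP, at whichever level their energy is computed; which member has the lower, that is the more negative, reaction energy is said only for differences above 1.0 kcal/mol; the reaction energies compared are electronic ones, for the gas phase. The 3-chlorophenyl member's reaction energy at M06-2X/def2-TZVP amounts to -28.3 kcal/mol, the methoxycarbonyloxy member's to -31.6 kcal/mol; the methoxycarbonyloxy member's reaction energy is the lower of the two, by 3.3 kcal/mol. For the reaction energy at ωB97M-V/def2-TZVP the calculation returns -31.3 kcal/mol for the 3-chlorophenyl member and -34.3 kcal/mol for the methoxycarbonyloxy member; the two differ by 3.0 kcal/mol, with the methoxycarbonyloxy member the lower. The methoxycarbonyloxy member's reaction energy less the 3-chlorophenyl member's equals the energy of an exchange on paper, in which the methoxycarbonyloxy member's reaction runs forwards and the 3-chlorophenyl member's backwards. Putting ωB97M-V/def2-TZVP in place of M06-2X/def2-TZVP shifts the 3-chlorophenyl member's reaction energy by -3.0 kcal/mol and the methoxycarbonyloxy member's by -2.7 kcal/mol: the difference goes from -3.3 kcal/mol to -3.0 kcal/mol, a change of 0.3 kcal/mol. The count for this class covers 279 pairs built from 200 reactions: this change of level shifts a reaction energy by 2.9 kcal/mol and the difference within a pair by 0.2 kcal/mol, median sizes; in eight pairs out of ten the difference changes by at most 0.7 kcal/mol; a lower member can be named at M06-2X/def2-TZVP in 184 pairs: at ωB97M-V/def2-TZVP the same member is lower in 170, the other in none, and the call is too close in 14; this pair is one of the pairs counted for the class. On a further pair from this class, the difference at M06-2X/def2-TZVP is kept as the estimate at ωB97M-V/def2-TZVP, with 0.7 kcal/mol either way covering eight cases out of ten; of the 184 ranked pairs the ranking survives in 170; for a single reaction energy the median shift is 2.9 kcal/mol: at least twice a difference's 0.2 kcal/mol; the accuracy of either level is not what these counts test. Held against that rule, this pair's difference changes by 0.3 kcal/mol, within the rule's 0.7 kcal/mol; at M06-2X/def2-TZVP as at ωB97M-V/def2-TZVP, the lower reaction energy belongs to the methoxycarbonyloxy member.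

How often such an estimate holds was counted on some computed cases of the class; for further cases it may hold less often.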